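`COC(=O)[C:7]1=[C:3](C)[CH2:9][S@@:1](=O)[O:5][CH2:2]1>>COC(=O)[C:7]([C:3](C)=[CH2:9])=[CH2:2].O=[S:1]=[O:5]`

`C[C:3]1=[C:7](F)[CH2:2][O:5][S@@:1](=O)[CH2:9]1>>C[C:3]([C:7](F)=[CH2:2])=[CH2:9].O=[S:1]=[O:5]`

The pair shown is made of two reactions of a single class: each time, from left to right as drawn, a retro-hetero-Diels-Alder loss of sulfur dioxide from a sultine to a diene.

Both the methoxycarbonyl member and the fluoro member have a single molecule on the left-hand side, with a six-membered ring whose atoms stand in the order S1, O5, C2, C7, C3, C9 and back to S1. This ring has a double bond between C3 and C7 and a terminal oxygen on S1. The right-hand side of each reaction holds two molecules: sulfur dioxide, which contains S1 and O5, and an open-chain diene with the carbon sequence C9, C3, C7, C2. The same two bonds break in both reactions, C9-S1 and C2-O5, and the ring is gone. C3-C7 drops to a single bond. C9-C3 rises to a double bond, as does C7-C2, and C9 and C2 become methylene ends. O5-S1 also rises to a double bond. The one group that is changed stands on C7: a methoxycarbonyl group in the methoxycarbonyl member and a fluorine atom in the fluoro member. On both sides of each reaction the group is bonded directly to C7, an atom whose bonds change, and C7 is next to C2, one end of a broken bond.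

Lower means further towards the negative; at 1.0 kcal/mol or less apart, two reaction energies are too close to call; the level B3LYP-D3(BJ)/def2-SVP and the gas phase are common to the four reaction energies; neither kind of energy has structures of its own: structures and harmonic frequencies are those of B3LYP-D3(BJ)/def2-SVP; for both members the reaction energy is taken between the separate, relaxed molecules of the two sides, right-hand side less left-hand side; free energy is meant at 298.15 K, with each molecule as an ideal gas at 1 atm; one molecule ends as two in both reactions: translation and rotation are gained at the cost of vibration, a gain of entropy that the free energy counts and the electronic energy does not.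

For the reaction energy in electronic energy the calculation returns 16.9 kcal/mol for the methoxycarbonyl member and 13.7 kcal/mol for the fluoro member; the difference comes to 3.2 kcal/mol, and the lower value belongs to the fluoro member.

The reaction energies in free energy are 1.0 kcal/mol (the methoxycarbonyl member) and -2.3 kcal/mol (the fluoro member); the fluoro member's reaction energy is the lower of the two, by 3.3 kcal/mol.

On paper, the fluoro member's reaction forwards and the methoxycarbonyl member's backwards add up to an exchange, whose energy is the fluoro member's reaction energy less the methoxycarbonyl member's.

The methoxycarbonyl member's reaction energy shifts by -15.9 kcal/mol between electronic energy and free energy; the fluoro member's shifts by -16.0 kcal/mol; the difference reads -3.2 kcal/mol in electronic energy and -3.3 kcal/mol in free energy and so changes by 0.1 kcal/mol.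

Within the class (306 counted pairs from 266 reactions), the median shift of a reaction energy is 16.2 kcal/mol in size, the median change of a difference 0.4 kcal/mol; eight in ten differences change by 0.7 kcal/mol or less; of 159 pairs with a lower member in electronic energy, that member is still the lower in free energy in 138, the other one in none, and the call is too close in 21; the pairs counted for the class include this pair.

For a pair of the class that was not counted, estimate the difference in free energy by the one in electronic energy; eight times out of ten the two lie within 0.7 kcal/mol; the ranking is kept in 138 of 159 ranked pairs; for a single reaction energy the median shift is 16.2 kcal/mol: at least twice a difference's 0.4 kcal/mol; whether the harmonic treatment is right in itself, these counts do not say.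

For this pair the rule is off by 0.1 kcal/mol, a miss within the 0.7 kcal/mol that covers eight pairs in ten; in electronic energy as in free energy, the lower reaction energy belongs to the fluoro member.

How often such an estimate holds was counted on some computed cases of the class; for further cases it may hold less often.

The def2-SVP basis is too small for the bonds of oxidised sulfur. B3LYP-D3(BJ)/def2-SVP puts the electronic reaction energies too high: on the same geometries ωB97M-V/def2-TZVP gives +9.9 kcal/mol for the methoxycarbonyl member and +7.3 kcal/mol for the fluoro member. In free energy that makes -6.0 kcal/mol for the methoxycarbonyl member, which is downhill, not uphill.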